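The forecaster had the drawn structures, the bonds that change, the level and the medium. It had no number from the calculation. I start from the same place. I write the step down: `C/[C:1]([CH3:7])=[CH:2]/[CH:6]=[N:3]/C1CCC1>>C[C:1](=[CH2:7])/[CH:2]=[CH:6]\[NH:3]C1CCC1`. The step drawn here, read from left to right, is a [1,5] sigmatropic shift of hydrogen from a methyl group, cis to the imine carbon and facing the lone pair of nitrogen, to the nitrogen of a 1-azadiene, giving a dienamine.

I read the drawing. C1 carries two methyl groups, and C7 is one of them. C1 is double-bonded to C2. C2 is joined to C6, and C6 is double-bonded to N3. The cyclobutyl group sits on N3. H7 starts on C7 and ends on N3. So H7-C7 breaks and H7-N3 forms. C7-C1 rises to a double bond, and so does C2-C6. C1-C2 drops to a single bond, and so does C6-N3.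

Now the forecast. The forecaster reasoned that the methyl group on C1 and the cyclobutyl group would be spectators. It reasoned that the nitrogen end should lower the barrier a little against an all-carbon shift. The forecaster argued that turning the imine into an enamine would cost energy. It thought that losing alkene substitution would cost energy too. The forecaster inferred that this cost would place the transition state toward the product. It guessed a late transition state. It expected the bond from H7 to C7 to be stretched well beyond its normal length. It expected the new bond to N3 to be fairly short already. It guessed one value for the barrier and one for each of those two distances.

Now the calculation, one thing at a time. I need the energy convention. Unless something else is named, an energy here is an electronic energy at ωB97M-V/def2-TZVP on geometries from B3LYP-D3(BJ)/def2-SVP in the gas phase and a barrier is counted from the minimum at the reactant end of the path. How high is the climb? The calculation gives a 29.4 kcal/mol barrier in electronic energy above the minimum at the reactant end of the path at ωB97M-V/def2-TZVP//B3LYP-D3(BJ)/def2-SVP in the gas phase. The blind forecast of 38.0 kcal/mol for the barrier in electronic energy above the minimum at the reactant end of the path at ωB97M-V/def2-TZVP//B3LYP-D3(BJ)/def2-SVP in the gas phase lies 8.6 kcal/mol over the calculated value. For the two ends of the path I note a 3.2 kcal/mol reaction energy in electronic energy between the minima at the two ends of the path at ωB97M-V/def2-TZVP//B3LYP-D3(BJ)/def2-SVP in the gas phase.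

I turn to the breaking bond. The reactant has an H7-C7 distance of 1.10 Å at the reactant end of the path. Next comes an H7-C7 distance of 1.41 Å at the transition state. The forecast of 1.42 Å for H7-C7 is 0.01 Å longer than the calculated value and counts as a hit.

I turn to the nitrogen side. The optimised structure has an H7-N3 distance of 1.31 Å. The forecast of 1.32 Å for H7-N3 is 0.01 Å longer than the calculated value and counts as a hit. Then comes an H7-N3 distance of 1.02 Å at the product end of the path.

Lengths are settled, so I want a finer measure. The bond orders are of Wiberg's kind, in the IAO basis and the charges are IAO charges, at B3LYP-D3(BJ)/def2-SVP. The two bonds to the moving hydrogen show a bond order of 0.45 for H7-N3 at the transition state and a bond order of 0.44 for H7-C7. The carbon chain carries a bond order of 1.32 for C7-C1 and a bond order of 1.35 for C2-C6. Beside them stand a bond order of 1.44 for C1-C2 and a bond order of 1.52 for C6-N3.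

Charges next, each atom at both points. On H7 I find 0.16 e on H7 at the reactant end of the path, then 0.21 e on H7 at the transition state. On C7 I find -0.39 e on C7 at the reactant end of the path, then -0.47 e on C7 at the transition state. On N3 I find -0.29 e on N3 at the reactant end of the path, then -0.27 e on N3 at the transition state.

Now the look of the transition state. H7-N3 has covered 51% of the way to its product bond order. H7-C7 has covered 54% of the way to its product bond order. At the transition state, H7-C7 and H7-N3 are about equally far along. I also note a synchronicity of 0.97 at the transition state. Along the path the bonds change in one stage. On average the two forming and breaking bonds stand at 52% of their change in bond order at the transition state. The blind forecast that the transition state would be late does not hold: the transition state is central.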